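In `COC(OC)[C:1]#[N+:9][S-:5].CS[CH:7]=[CH2:8]>>COC(OC)[C:1]1=[N:9][S:5][CH2:8][C@H:7]1SC` two bonds have to be made, C1-C7 and S5-C8, and none has to be broken outright. What gives way is bond order at two places: C1-N9 is drawn triple in the reactant and double in the product, and C7-C8 drops to a single bond.

Take the partners in turn. One of them, `COC([C:1]#[N+:9][S-:5])OC`, is a nitrile sulfide, an unbranched chain of three atoms, C1, N9 and S5, in which N9 carries a positive formal charge and S5 a negative one. C1 is also bonded to a dimethoxymethyl group, whose carbon holds two methoxy groups and a hydrogen. This group takes no part in the bond changes and stands on C1 at both ends of the step. The other partner, `[CH2:8]=[CH:7]SC`, is methyl vinyl sulfide: C7 carries a hydrogen and the methylthio group, and C8 is a methylene end joined to C7 by the double bond.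

The product settles which atom goes to which. The two ends of the chain, C1 and S5, each bond to one carbon of the double bond: C1 to C7, the carbon with the methylthio group, and S5 to C8, the methylene end. C1, N9, S5, C8 and C7 thus make up a ring of five atoms in `COC(OC)[C:1]1=[N:9][S:5][CH2:8][C@H:7]1SC`, closed by C1-C7 and S5-C8. The formal charges of the chain are gone, and the product is drawn neutral at every atom. N9 keeps a double bond to C1 and a single bond to S5. The product holds two sulfur atoms, S5 in the ring and the methylthio sulfur outside it on C7. C7 is a stereocentre, drawn as one configuration, with a hydrogen, the methylthio group, C1 and C8 as its four neighbours.

No structure was relaxed in a solvent: each number there rests on single points at the gas-phase geometries and is set against the gas phase; energies are electronic, at B3LYP-D3(BJ)/def2-SVP, the barrier counted from the complex of the two partners; 0.5 kcal/mol or less counts as about the same. For this step the calculation gives a barrier of 12.1 kcal/mol in the gas phase. In the conductor-like model acetonitrile raises the barrier by 1.4 kcal/mol and toluene raises it by 0.8 kcal/mol. In SMD acetonitrile raises the barrier by 1.4 kcal/mol and toluene raises it by 0.7 kcal/mol. Which of the two continuum models is used, the conductor-like one or SMD, moves the barrier by no more than 0.5 kcal/mol for either solvent. Charges are IAO charges. The labelled atoms are, as drawn, C1, N9 and S5 of the nitrile sulfide and C7 and C8 of the vinyl sulfide, and the bonds that change at them are C1-C7 and S5-C8, which form, C1-N9, drawn triple and then double, and C7-C8, which drops to a single bond. Signs aside, the labelled atoms bear about as much charge at the transition state as at the reactant end of the path. Take 100 steps computed alike whose labelled atoms bear about as much charge, signs aside, at the transition state: acetonitrile in the conductor-like model lowers the barrier in 48 of them, leaves it about the same in 35 and raises it in 17; this step is among the 17 with the higher barrier; in SMD acetonitrile raises this step's barrier.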